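The bonds to be made and broken can be read from the labels of the reaction as drawn, `O=[C:5]=[C:2](Cl)Cl.C1[CH:4]=[CH:7]1>>O=[C:5]1[C:2](Cl)(Cl)[C@@H:7]2C[C@H:4]12`. The step drawn here, read from left to right, is a [2+2] cycloaddition of a ketene with an alkene to a cyclobutanone. Two bonds form, C2-C7 and C5-C4. C2-C5 drops to a single bond, and C4-C7 drops to a single bond, so each of these atom pairs stays joined and no bond breaks as drawn. The ketene, `O=[C:5]=[C:2](Cl)Cl`, is a short linear-drawn chain of oxygen, C5 and C2, with a double bond on each side of C5. C5 carries nothing beyond these two double bonds, and C2 bears two chlorine atoms and no hydrogen. The alkene, `[CH:7]1=[CH:4]C1`, is cyclopropene: a three-membered ring with one double bond and one methylene carbon. That double bond joins C4 and C7, each of which bears one hydrogen. The methylene carbon carries no label, is bonded to both C4 and C7, and takes part in neither new bond. The two ends of the alkene bear the same groups, while the two ketene carbons differ: one is the carbonyl carbon, the other the carbon with the chlorines. The new bonds pair the chlorine-bearing carbon C2 with C7 and the carbonyl carbon C5 with C4. New in the product is a four-membered ring, a cyclobutanone fused along one edge to the three-membered ring of the alkene. In it, C5 keeps the carbonyl oxygen, C2 keeps both chlorines, and C4 and C7 each keep one hydrogen. The geometries come from B3LYP-D3(BJ)/def2-SVP; the barriers, electronic energies in the gas phase, count from the separated molecules. -5.6 kcal/mol: by so much this step's barrier moves from B3LYP/def2-SVP, 19.1 kcal/mol, to B3LYP-D3(BJ)/def2-SVP, 13.5 kcal/mol. Over 87 steps of the class, computed alike, that change has a median of -6.1 kcal/mol; its middle eight tenths run from -7.0 kcal/mol to -5.3 kcal/mol: this step lies inside that span. Add the class's median to a barrier at B3LYP/def2-SVP: in eight of ten or more of these steps the sum lay within 0.9 kcal/mol of the barrier at B3LYP-D3(BJ)/def2-SVP; on a next step of the class allow for as much. For this step the sum is 13.0 kcal/mol and the barrier at B3LYP-D3(BJ)/def2-SVP 13.5 kcal/mol: 0.5 kcal/mol apart, within the allowance; taken as it is, the barrier at B3LYP/def2-SVP misses that at B3LYP-D3(BJ)/def2-SVP by 5.6 kcal/mol; this step is one of the 87 steps counted.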